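The bonds to be made and broken are read off this labelled drawing: `Fc1c(F)c(F)c(-c2cn[c:8]([N:1]=[N+:2]=[N-:7])[n:4]c2)c(F)c1F>>Fc1c(F)c(F)c(-c2cn[c:8]3[n:1][n:2][n:7][n:4]3c2)c(F)c1F`. As drawn, from left to right, this step is an azide-tetrazole ring closure. N4-N7 is the one new bond on the product side, and the drawing shows no bond gone between any two labelled atoms. The molecule on the left is a pyrimidine, and N4 is one of its two ring nitrogens. C8 is the ring carbon between those two nitrogens, and it carries the azide group, a chain of three nitrogens in which N1 is bound to C8 and N7 is the free end. N2 bears a formal plus charge and N7 a formal minus charge. The ring carbon across from C8 carries a pentafluorophenyl group, a benzene ring with fluorine on all five of its open carbons. The molecule on the right is an isomer of the one on the left. Its free chain end is gone: N7 is bound to N4, the ring nitrogen beside C8, and this closes a five-membered ring of C8, N1, N2, N7 and N4. The new tetrazole ring shares C8 and N4 with the six-membered ring. The product is drawn with no formal charges. C8-N1, a single bond in the azide, gains double-bond character as a bond of the new ring. N2-N7 is drawn double in the azide and stands as a ring bond in the product. For both reaction energies the reactant side's energy is taken off the product side's: a difference between the reactant and the product, each at its lowest located minimum; in this class one molecule becomes another; everything here is at B3LYP-D3(BJ)/def2-SVP in the gas phase, the geometries and harmonic frequencies too; free energies are for ideal gases at 298.15 K, each species at 1 atm. The correction of this step is +1.9 kcal/mol: its reaction energy is 7.4 kcal/mol in electronic energy and 9.3 kcal/mol in free energy. The number of molecules stays the same, so translation and nearly all rotation carry over: the entropy term alone comes to +1.7 kcal/mol; the rest of the correction, +0.2 kcal/mol, is zero-point energy and thermal enthalpy. Over all 14,077 computed steps in which one molecule becomes another, whatever their class, none larger than 26 non-hydrogen atoms, the corrections have their median at 0.0 kcal/mol; -1.7 kcal/mol to +2.8 kcal/mol holds four in five; for any such step of a class not counted here the electronic reaction energy stands as the estimate; margin 2.8 kcal/mol. +2.2 kcal/mol is the median correction of 401 counted steps of this one class; four in five of them lie from +1.9 kcal/mol to +2.7 kcal/mol; this step lies at the lower end of that range. The class's rule gives a further step's reaction energy in free energy as its electronic reaction energy plus 2.2 kcal/mol, give or take 0.5 kcal/mol, that range's farthest reach from its median; a margin here is on the correction alone, not on the reaction energy's own accuracy. On this step the coarser rule adds nothing: 7.4 kcal/mol against 9.3 kcal/mol computed, 1.9 kcal/mol apart, inside the coarser rule's margin of 2.8 kcal/mol. The class's rule on this step: 7.4 kcal/mol plus 2.2 kcal/mol gives 9.6 kcal/mol, 0.3 kcal/mol from the computed 9.3 kcal/mol, inside the class's margin of 0.5 kcal/mol; here the class's rule comes nearer.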